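The forecaster thought of an insertion on first seeing the two structures. I set the two molecules side by side and name them. Partner A is `C=[CH:2][C:1](=O)C#N`, which bears C1 and C2, and partner B is `[CH2:4]=[C:9]=O`, which bears C4 and C9. I read partner A along its chain. C2 is the inner vinyl carbon. C1 is the acyl carbon, and it carries the carbonyl oxygen and the cyano group. Partner B has C4 as its methylene end and C9 as its central carbon, which is bonded to oxygen. Now I commit to the bond changes. C1-C2 breaks. C4-C1 forms. C9-C2 forms. C4-C9 drops to a single bond. The reacting atoms make a ring of four atoms at the transition state.

What should that ring cost? The forecaster reasoned that a carbon-carbon single bond would have to break through a four-centred arrangement with no metal to assist. It concluded that this would be intrinsically costly. The forecaster reasoned that C1-C2 should be stretched at the transition state yet still present, since the old bond could release only once the new bonds were partly formed. The forecaster expected C9-C2 to be somewhat longer than C1-C2. The forecaster concluded that the transition state would be central, since all the bond exchanges should stand at a comparable stage.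

I turn to the calculation now, and I take the energy first. What follows is electronic energy at B3LYP-D3(BJ)/def2-SVP in the gas phase wherever nothing else is named, with each barrier counted from the complex of the two partners. The step costs a 54.1 kcal/mol barrier in electronic energy above the complex of the two partners at B3LYP-D3(BJ)/def2-SVP in the gas phase. The blind forecast of 44.0 kcal/mol for the barrier in electronic energy above the complex of the two partners at B3LYP-D3(BJ)/def2-SVP in the gas phase came out 10.1 kcal/mol too low. The path as a whole carries a -19.6 kcal/mol reaction energy in electronic energy between the minima at the two ends of the path at B3LYP-D3(BJ)/def2-SVP in the gas phase.

Where does the cost sit? I split it between the partners. The electronic distortion energy of partner B at B3LYP-D3(BJ)/def2-SVP in the gas phase, 31.8 kcal/mol, is smaller than that of partner A, 43.3 kcal/mol. Against both stands an electronic interaction energy of -25.0 kcal/mol between the two distorted partners at the transition state at B3LYP-D3(BJ)/def2-SVP in the gas phase.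

Now I want the flow of electrons, and I fix my terms. By bond order is meant the Wiberg bond order in the IAO basis, by charge the IAO charge. The frontier orbitals come up for inspection. The gap from the HOMO of partner B to the LUMO of partner A, 3.5 eV, is smaller than the gap from the HOMO of partner A to the LUMO of partner B, 7.2 eV. Next, the charge. Partner B has given up 0.37 e of charge at the transition state, and partner A has taken up 0.37 e of charge at the transition state.

Now the ring itself. The saddle point has a single imaginary frequency of 474i cm-1. Along the path the bonds change in one stage. I begin with the bond that breaks. The optimised structures show C1-C2 measuring 1.48 Å at the reactant end of the path and C1-C2 measuring 1.68 Å at the transition state. The forecast of 2.05 Å for C1-C2 came out 0.37 Å too long.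

The new bond at C2 is the next question. Here the calculation has C9-C2 measuring 1.49 Å at the product end of the path and C9-C2 measuring 2.01 Å at the transition state. The forecast of 2.15 Å for C9-C2 came out 0.14 Å too long, which counts as a hit.

I finish the lengths with the remaining new bond, C4-C1. The ring has C4-C1 measuring 1.59 Å, and next comes C4-C1 measuring 1.51 Å at the product end of the path.

I look at the motion over the saddle point. C9-C2 makes up 68% of the stretching of the three forming and breaking bonds in the imaginary mode, and C1-C2 makes up 28% of the stretching of the three forming and breaking bonds in the imaginary mode. C4-C1 makes up 4% of the stretching of the three forming and breaking bonds in the imaginary mode.

How far has each bond come? The saddle point carries a C4-C1 bond order of 0.84 at the transition state, a C9-C2 bond order of 0.36 and a C1-C2 bond order of 0.73. C4-C1 has made 86% of its change in bond order, and C9-C2 has made 35% of its change in bond order. C1-C2 has made 30% of its change in bond order. The bond exchanges thus stand further apart than the comparable stage that the forecaster expected, with C4-C1 well ahead. Along the path C4-C1 changes before C9-C2, and along the path C4-C1 changes before C1-C2. The three forming and breaking bonds have made 50% of their change in bond order on average at the transition state.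

That leaves one question, the look of the transition state. The blind forecast that the transition state would be central holds: the transition state is central.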